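`C[C:9]1(C)[O:3][CH:4]=[C:8]1c1ccc(C(F)(F)F)cc1`

A: Start with the ring. The reactant is a four-membered ring holding one oxygen. C9 carries two methyl groups, C8 carries an aryl ring with a trifluoromethyl group para to the link, and C4 carries one hydrogen. O3 joins C4 to C9.

B: And the step itself?

A: As drawn, it is `C[C:9]1(C)[O:3][CH:4]=[C:8]1c1ccc(C(F)(F)F)cc1>>C[C:9](C)=[C:8](c1ccc(C(F)(F)F)cc1)[CH:4]=[O:3]`.

A: As drawn, from left to right, this step is a four-electron ring opening of a 2H-oxete.

B: Which bonds change?

A: O3-C9 breaks. O3-C4 rises to a double bond. C8-C9 rises to a double bond. C4-C8 drops to a single bond.

B: How high is the saddle point, then? In which kind of energy, and counted from where?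

A: Unless something else is named, an energy here is an electronic energy at ωB97M-V/def2-TZVP on geometries from B3LYP-D3(BJ)/def2-SVP in the gas phase, and a barrier is counted from the reactant at its lowest located minimum. On that convention, the step has a 27.9 kcal/mol barrier in electronic energy above the reactant at its lowest located minimum at ωB97M-V/def2-TZVP//B3LYP-D3(BJ)/def2-SVP in the gas phase.

B: Take the kinds of energy in turn. What comes next?

A: Next comes a 26.1 kcal/mol barrier in electronic energy with zero-point energy above the reactant at its lowest located minimum at ωB97M-V/def2-TZVP//B3LYP-D3(BJ)/def2-SVP in the gas phase. For the same change at the geometry level, going from electronic energy to electronic energy with zero-point energy at B3LYP-D3(BJ)/def2-SVP in the gas phase lowers the barrier, counted from the reactant at its lowest located minimum, by 1.8 kcal/mol.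

B: Enthalpy?

A: Here the calculation has a 26.1 kcal/mol barrier in enthalpy above the reactant at its lowest located minimum at ωB97M-V/def2-TZVP//B3LYP-D3(BJ)/def2-SVP in the gas phase.

B: And free energy?

A: The saddle point stands at a 25.6 kcal/mol barrier in free energy (harmonic, 1 atm) above the reactant at its lowest located minimum at ωB97M-V/def2-TZVP//B3LYP-D3(BJ)/def2-SVP in the gas phase. At the geometry level, going from electronic energy to free energy (harmonic, 1 atm) at B3LYP-D3(BJ)/def2-SVP in the gas phase lowers the barrier, counted from the reactant at its lowest located minimum, by 2.3 kcal/mol.

B: What happens with the low modes treated separately?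

A: That treatment yields a 25.7 kcal/mol barrier in free energy (low modes after Grimme, 1 atm) above the reactant at its lowest located minimum at ωB97M-V/def2-TZVP//B3LYP-D3(BJ)/def2-SVP in the gas phase.

B: What does the standard state mean for a free energy?

A: It is the reference concentration or pressure at which each species is taken when the free energy is quoted.

B: And with the other reference?

A: The two treatments of the modes then show a 25.6 kcal/mol barrier in free energy (harmonic, 1 M) above the reactant at its lowest located minimum at ωB97M-V/def2-TZVP//B3LYP-D3(BJ)/def2-SVP in the gas phase and a 25.7 kcal/mol barrier in free energy (low modes after Grimme, 1 M) above the reactant at its lowest located minimum at ωB97M-V/def2-TZVP//B3LYP-D3(BJ)/def2-SVP in the gas phase.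

B: Does the starting point of the count offer a further choice?

A: The minimum at the reactant end of the path is a starting point of its own, and from it the calculation finds a 27.9 kcal/mol barrier in electronic energy above the minimum at the reactant end of the path at ωB97M-V/def2-TZVP//B3LYP-D3(BJ)/def2-SVP in the gas phase.

B: Where does the step lead?

A: The step ends with a -16.1 kcal/mol reaction energy in electronic energy between the minima at the two ends of the path at ωB97M-V/def2-TZVP//B3LYP-D3(BJ)/def2-SVP in the gas phase. The calculation also finds a -18.4 kcal/mol reaction energy in electronic energy between the minima at the two ends of the path at B3LYP-D3(BJ)/def2-SVP in the gas phase.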